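`Cl[C:1]([CH:5]=[CH2:3])=[CH2:2].c1ccc([C:8](c2ccccc2)=[S:9])cc1>>Cl[C:1]1=[CH:5][CH2:3][C:8](c2ccccc2)(c2ccccc2)[S:9][CH2:2]1`

`F[C:1]([CH:5]=[CH2:3])=[CH2:2].c1ccc([C:8](c2ccccc2)=[S:9])cc1>>F[C:1]1=[CH:5][CH2:3][C:8](c2ccccc2)(c2ccccc2)[S:9][CH2:2]1`

Each of the two reactions drawn here, read from left to right, is a hetero-Diels-Alder reaction of a diene with a thiocarbonyl compound.

The chloro member and the fluoro member share the same thiocarbonyl partner and the same four-carbon diene chain. In the partner, C8 carries two phenyl rings and a double bond to S9. The chain runs C2, C1, C5, C3, with double bonds at C1-C2 and C3-C5 and a single bond at C5-C1 between them. C2 and C3 are its two methylene ends, and C5 carries one hydrogen. In both members two bonds form: C3-C8 joins one chain end to the thiocarbonyl carbon, and C2-S9 joins the other chain end to sulfur. C3-C5 drops to a single bond, C1-C2 drops to a single bond, C8-S9 drops to a single bond, and C5-C1 rises to a double bond. The one group that differs sits on C1: a chlorine atom in the chloro member, a fluorine atom in the fluoro member. C1 forms no new bond to the partner; it stands next to C2, the carbon that bonds to S9. Each product is a six-membered ring of five carbon atoms and one sulfur atom. In it, the halogen remains on C1, which is double-bonded to C5, and C8 keeps both phenyl rings while bonded to C3 and S9.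

The geometries come from the gas phase for both media; both members' barriers are counted from the separated molecules; the numbers compared are electronic energies at B3LYP-D3(BJ)/def2-SVP; at 1.0 kcal/mol or less a gap counts as too close to call.

The chloro member's barrier stands at 9.1 kcal/mol and the fluoro member's at 11.1 kcal/mol in the gas phase; the chloro member's is the lower by 2.0 kcal/mol.

For the chloro member the barrier in a conductor-like polarizable continuum model of acetonitrile is 10.3 kcal/mol, for the fluoro member it is 12.0 kcal/mol: the chloro member has the lower barrier, by 1.7 kcal/mol.

With the change of medium the chloro member's barrier moves by +1.2 kcal/mol and the fluoro member's by +0.9 kcal/mol; the fluoro member's barrier less the chloro member's makes a gap of +2.0 kcal/mol before the change and of +1.7 kcal/mol after, a move of 0.3 kcal/mol.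

Among 80 counted pairs that 107 reactions of the class form, the median size of a barrier's move is 0.8 kcal/mol, that of a gap's move 0.4 kcal/mol; 0.7 kcal/mol or less is the move of eight gaps in ten; of the 57 pairs whose gap is called in the gas phase, the order in the conductor-like model of acetonitrile is the same in 55, the reverse in none and too close to call in 2; the class's count takes in this pair too.

For a further pair of this class, the estimate of the gap in the conductor-like model of acetonitrile is the gap in the gas phase, to within 0.7 kcal/mol in eight cases of ten; against a gap's 0.4 kcal/mol, a barrier's own median move is 0.8 kcal/mol: twice as much or more; what is counted is what the change of medium does to a pair's gap, not the error of the continuum model.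

Worked on this pair: a move of 0.3 kcal/mol, within the allowance of 0.7 kcal/mol; the pair's order holds: the chloro member has the lower barrier in the gas phase and in the conductor-like model of acetonitrile.

How often such an estimate holds was counted on some computed cases of the class; for further cases it may hold less often.

The gas-phase barriers are better taken from ωB97M-V/def2-TZVP, which on the same geometries gives 16.3 kcal/mol for the chloro member and 17.6 kcal/mol for the fluoro member.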